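`C1CC1[C:3]#[N+:4][O-:7].COB(OC)[C:5]#[CH:1]>>COB(OC)[c:5]1[o:7][n:4][c:3](C2CC2)[cH:1]1`

`C1CC1[C:3]#[N+:4][O-:7].CCO[C:5]#[CH:1]>>CCO[c:5]1[o:7][n:4][c:3](C2CC2)[cH:1]1`

The two reactions drawn here belong to one class: read from left to right, each is a 1,3-dipolar cycloaddition of a nitrile oxide to an alkyne.

One group separates the two drawings, and it stands on C5 of the alkyne: the dimethoxyboryl member has a boron atom there bearing two methoxy groups, and the ethoxy member has an ethoxy group there, attached through its oxygen. The alkyne in each member is terminal, with C5 as the substituted carbon and C1 as the carbon that carries a hydrogen. The partner is the same molecule in both reactions: a nitrile oxide with a cyclopropyl ring on C3, joined to N4, which bears the formal positive charge, and on to O7, which bears the formal negative charge. In both members two new bonds form: C3-C1 and O7-C5. No bond breaks outright; C1-C5, C3-N4 and N4-O7 all stay in place as bonds of the new ring. C5 is one of the atoms that takes a new bond, and the changed group sits directly on it. Each product is an isoxazole, a five-membered ring of C5, O7, N4, C3 and C1, which keeps the cyclopropyl ring on C3 and the hydrogen on C1.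

No structure is optimised anew in the solvent model: the geometries are the gas-phase ones; gaps of 1.0 kcal/mol or less are left uncalled; either member's barrier starts from the separated molecules; electronic energy and the level B3LYP-D3(BJ)/def2-SVP apply to every barrier here.

In the gas phase the calculation gives 5.4 kcal/mol for the dimethoxyboryl member and 7.3 kcal/mol for the ethoxy member: the dimethoxyboryl member has the lower barrier, by 1.9 kcal/mol.

The barriers in a conductor-like polarizable continuum model of acetonitrile are 7.1 kcal/mol for the dimethoxyboryl member and 10.3 kcal/mol for the ethoxy member: the two lie 3.2 kcal/mol apart, and the dimethoxyboryl member has the lower barrier.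

Set against the gas phase, the conductor-like model of acetonitrile moves the dimethoxyboryl member's barrier by +1.7 kcal/mol and the ethoxy member's by +3.0 kcal/mol; taken as the ethoxy member's barrier less the dimethoxyboryl member's, the gap is +1.9 kcal/mol in the gas phase and +3.2 kcal/mol in the conductor-like model of acetonitrile, a move of 1.3 kcal/mol.

Taking the counted pairs of the class together, 342 pairs of 234 reactions, the same change of medium moves a barrier by 2.0 kcal/mol in the median and a pair's gap by 0.3 kcal/mol, sizes without sign; eight of ten gaps move by 0.9 kcal/mol or less; taken over the 180 pairs whose gap is called in the gas phase: the same order in the conductor-like model of acetonitrile in 152, the other order in none, too close to call in 28; this pair is among those counted.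

As for a further pair of this class, what the gap is in the gas phase serves as the estimate in the conductor-like model of acetonitrile, and eight of ten stay within 0.9 kcal/mol of that; a barrier by itself moves by 2.0 kcal/mol in the median, at least twice as far as a gap (0.3 kcal/mol); these numbers are on the change of medium alone, not on how true the continuum model is.

With 1.3 kcal/mol, the move of this pair's gap lies beyond the allowance of 0.9 kcal/mol; the pair's order holds: the dimethoxyboryl member has the lower barrier in the gas phase and in the conductor-like model of acetonitrile.

How often such an estimate holds was counted on some computed cases of the class; for further cases it may hold less often.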